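How high is the barrier of this step, and what do I allow for on a next step of its class?

Start with the groups on the reacting atoms, which the drawing shows plainly: `CC(=O)[N-:8][N+:7](C)=[CH2:9].C/[CH:6]=[CH:2]/[N+](=O)[O-]>>CC(=O)[N:8]1[N:7](C)[CH2:9][C@@H:2]([N+](=O)[O-])[C@@H:6]1C`. As drawn, from left to right, this step is a 1,3-dipolar cycloaddition of an azomethine imine to an alkene.

Take the azomethine imine, `[CH2:9]=[N+:7](C)[N-:8]C(C)=O`, as a chain of three atoms: C9, N7 and N8. C9 is a methylene end, bearing two hydrogens and joined by a double bond to N7. N7 carries a methyl group and the formal positive charge. N8 carries an acetyl group, joined through its carbonyl carbon, and the formal negative charge.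

Now the alkene, `C/[CH:6]=[CH:2]/[N+](=O)[O-]`, drawn as the trans isomer. Its double bond runs between C2 and C6, and each of these carbons bears one hydrogen. C2 carries the nitro group, and C6 carries a methyl group.

Next, pair the ends by their labels. The methylene end of the azomethine imine meets the carbon with the nitro group, and the nitrogen with the acetyl group meets the carbon with the methyl group. Two bonds form: C9-C2 and N8-C6. C9-N7 drops to a single bond, and C2-C6 drops to a single bond.

The product holds a new five-membered ring of two adjacent nitrogens and three carbons. The formal charges of the azomethine imine are gone from N7 and N8, which keep their methyl and acetyl groups. C2 and C6 are now stereocentres, bearing the nitro and methyl groups, and C9 is a ring methylene.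

Both barriers are electronic energies in the gas phase, counted from the complex of the two partners, on geometries from B3LYP-D3(BJ)/def2-SVP. The barriers here count from the complex to which the two molecules first bind: at B3LYP-D3(BJ)/def2-SVP it lies 7.0 kcal/mol below them, and from them the barrier would read -1.1 kcal/mol, a negative number. One caution: in a basis of this size each partner borrows the other's basis functions once the two are close, which lowers the complex and the transition state by a few kcal/mol against the separated molecules (basis-set superposition). This step's barrier reads 5.9 kcal/mol at B3LYP-D3(BJ)/def2-SVP and 8.4 kcal/mol at B3LYP-D3(BJ)/def2-TZVP, a move by +2.5 kcal/mol. Eight of ten of the 133 steps of its class computed alike show a move between +1.6 kcal/mol and +2.9 kcal/mol, with a median of +2.3 kcal/mol: this step lies inside that span. For a next step of this class computed alike: add the class's median to the barrier at B3LYP-D3(BJ)/def2-SVP and allow for 0.7 kcal/mol: in eight of ten or more of these steps the sum lay that near the barrier at B3LYP-D3(BJ)/def2-TZVP. For this step too the sum came within the allowance: 8.2 kcal/mol, 0.2 kcal/mol from its barrier at B3LYP-D3(BJ)/def2-TZVP; without the median added the miss is 2.5 kcal/mol; this step is one of the 133 steps counted.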